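In `COC[C:6](=[CH2:7])[CH2:3][O:8][C:9](C)=[S:5]>>COC[C:6]([CH2:7][S:5][C:9](C)=[O:8])=[CH2:3]`, the middle allyl carbon C6 carries a methoxymethyl group, and its two neighbours are unsubstituted methylene carbons: C3, which bears the oxygen O8, and C7, the terminal alkene carbon. O8 links C3 to the thiocarbonyl carbon C9, which carries a methyl group and is double-bonded to the sulfur S5. The reactant is an allylic ester of thioacetic acid with sulfur in the doubly bonded position and oxygen in the bridging one. In the rearrangement, a new bond S5-C7 forms at the terminal methylene, and O8-C3 breaks at the other end of the allyl unit. Within that unit, C6-C7 drops to a single bond and C3-C6 rises to a double bond. On the acyl side, S5-C9 drops to a single bond and C9-O8 rises to a double bond. The six atoms S5, C9, O8, C3, C6 and C7 make up the ring of the transition state, which has the chair shape. The product is a thioester: C9 is now a carbonyl carbon, sulfur bridges it to C7, and C3 has become the terminal methylene of the alkene.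

For this reaction's class there is a card (a summary in numbers, counted over reactions of one class), made from 34 reactions that we computed ourselves; as drawn, each is a [3,3] rearrangement of an O-allylic thiono compound to the S-allylic thiolo compound, drawn as one step; all of them start from an O-allyl thionoacetate with a group on the middle carbon of the allyl part; of each the card counts the path that passes through a chair-shaped saddle point. A barrier counts from the minimum at the reactant end of the path; all energies are electronic, at ωB97M-V/def2-TZVP//B3LYP-D3(BJ)/def2-SVP in the gas phase. Eight of ten barriers of the card lie between 32.5 kcal/mol and 35.9 kcal/mol; the median is 33.3 kcal/mol. As an estimate for a member left out, the median of the others has a mean absolute error of 1.5 kcal/mol; for 76% of the members it lies within two kcal/mol. The estimate for this reaction is 33.2 kcal/mol: the median of the members beside it. For this reaction the calculation gives a barrier of 34.4 kcal/mol. This reaction's barrier falls inside the span of eight of ten of the card's barriers. The estimate missed by 1.2 kcal/mol, too low; that is about as large as the card's mean error of 1.5 kcal/mol. At the saddle point, S5-C7 spans 2.55 Å to 2.63 Å over the card's middle eight tenths, is estimated at 2.59 Å and calculated at 2.59 Å; O8-C3 spans 1.88 Å to 1.91 Å over the card's middle eight tenths, is estimated at 1.89 Å and calculated at 1.90 Å.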